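`c1cncc(/[CH:1]=[CH:3]\[CH2:2][SiH3:5])c1`

A pyridine ring sits on C1 and a silyl group on C2 in `[SiH3:5][CH2:2]/[CH:3]=[CH:1]\c1cccnc1`, and C3 lies between these two carbons. The ring is six-membered, with five carbons and one nitrogen, and its link to the rest of the molecule is at a carbon meta to that nitrogen. C1 and C3 are joined by a double bond, each of them holding one hydrogen, and the ring and C2 are drawn on the same side of it. C3 carries no substituent beyond its hydrogen. C2 is a methylene carbon, joined by single bonds to C3 and to Si5. Si5 bears three hydrogens, and C2 is its only carbon neighbour. In the reaction, the silyl group travels from one end of the three-carbon unit to the other. The Si5-C1 bond forms and the Si5-C2 bond breaks in the same step, while C2-C3 rises to a double bond and C3-C1 drops to a single bond. The product is `[CH2:2]=[CH:3][C@H:1]([SiH3:5])c1cccnc1`, an isomer of the starting molecule. C1 is now a saturated carbon with four different substituents: hydrogen, the pyridine ring, the silyl group and C3. It is a stereocentre, drawn with one configuration. The pyridine ring stays on C1, and the silyl group, still with its three hydrogens, ends up on the same carbon, next to the ring. C3 keeps its hydrogen and now links C1 to C2. C2, with its two hydrogens, is the methylene end of a vinyl group.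

For this reaction's class there is a card, counted over 33 reactions that we computed ourselves; as drawn, each is a 1,3-silyl shift of an allylsilane, and each has a path that joins its two ends; all of them start from an (E)- or (Z)-3-substituted allylsilane with three hydrogens on silicon, an (E)-3-substituted allyldimethylsilane, or an (E)-crotylsilane with two hydrogens and an aryl or tert-butyl group on silicon; the card was counted without this reaction, of which the same holds. Energies are electronic energies at ωB97M-V/def2-TZVP//B3LYP-D3(BJ)/def2-SVP in the gas phase; a barrier counts from the minimum at the reactant end of the path. The card's median barrier, 47.1 kcal/mol, serves as the estimate for this reaction; eight of ten of the card's barriers lie between 45.4 kcal/mol and 49.9 kcal/mol. How far such an estimate carries, the members show: left out in turn and given the median of the others, they are missed by 1.8 kcal/mol on the mean; for 76% of them the estimate lies within two kcal/mol. For this reaction the calculation gives a barrier of 48.2 kcal/mol. Against the card's middle eight tenths this barrier lies inside the span. The estimate came out 1.1 kcal/mol too low, a miss smaller than the card's mean error of 1.8 kcal/mol. At the saddle point, Si5-C1: between 2.29 Å and 2.40 Å in eight of ten of the card's reactions, 2.36 Å in their median, which is the estimate, 2.40 Å in the calculation, 0.04 Å apart; Si5-C2: between 2.33 Å and 2.49 Å in eight of ten of the card's reactions, 2.37 Å in their median, which is the estimate, 2.42 Å in the calculation, 0.05 Å apart. As judged by how far its bonds have changed, the saddle point is central.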